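`C[c:4]1[n:9][n:8][cH:6][n:5][n:3]1.C[C:10](C)=[CH2:11]>>C[C@:4]12[N:9]=[N:8][C@H:6]([N:5]=[N:3]1)[C:10](C)(C)[CH2:11]2`

`C[c:4]1[n:9][n:8][cH:6][n:5][n:3]1.C[C:10](C(F)(F)F)=[CH2:11]>>C[C@@:4]12[N:9]=[N:8][C@@H:6]([N:5]=[N:3]1)[C@:10](C)(C(F)(F)F)[CH2:11]2`

The pair shown is made of two reactions of a single class: each time, from left to right as drawn, a Diels-Alder reaction of an azine with an alkene or allene.

One group separates the two drawings: the methyl member has a methyl group on C10 where the trifluoromethyl member has a trifluoromethyl group. The left-hand side of each member holds the same azine, a six-membered ring running C4, N3, N5, C6, N8, N9, with a methyl group on C4 and a hydrogen on C6. Beside it stands an alkene with a C11-C10 double bond, C11 being a methylene end and C10 bearing a further methyl group in both members. The right-hand side of each member is one bridged bicycle with C4 and C6 as bridgeheads, linked through three two-atom bridges. In both members, C4-C11 and C6-C10 are new bonds, and C11-C10 drops to a single bond. N3-N5 and N9-N8 each rise to a double bond, and C4-N3, C4-N9, N5-C6 and N8-C6 each drop to a single bond. The changed group sits directly on C10 on both sides: on the left on an alkene carbon, on the right on a ring carbon bonded to C6 and C11. C10 is an atom whose bonds change.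

The level B3LYP-D3(BJ)/def2-SVP and electronic energy are common to the four reaction energies; right-hand side less left-hand side, taken between the separate, relaxed molecules of the two sides: that is either member's reaction energy; reactants and products keep their gas-phase structures, and the solvent model is applied to these in a single-point calculation; a difference of 1.0 kcal/mol or less is too close to call; above that, the lower reaction energy is the more negative or less positive one.

Taken in the gas phase, the reaction energy is -21.1 kcal/mol in the methyl member's case and -20.4 kcal/mol in the trifluoromethyl member's: too close to call, the difference being 0.7 kcal/mol.

In a conductor-like polarizable continuum model of acetonitrile the methyl member shows a reaction energy of -20.5 kcal/mol, the trifluoromethyl member one of -19.4 kcal/mol; the difference comes to 1.1 kcal/mol, and the lower value belongs to the methyl member.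

The difference, the trifluoromethyl member's reaction energy less the methyl member's, is what a formal exchange would cost or give: the trifluoromethyl member's reaction forwards together with the methyl member's backwards.

As the medium changes, the methyl member's reaction energy shifts by +0.6 kcal/mol, the trifluoromethyl member's by +1.0 kcal/mol; the difference reads +0.7 kcal/mol in the gas phase and +1.1 kcal/mol in the conductor-like model of acetonitrile and so changes by 0.4 kcal/mol.

Within the class (319 counted pairs from 277 reactions), by size, reaction energies shift by 1.5 kcal/mol in the median and differences change by 0.7 kcal/mol; eight in ten differences change by no more than 1.3 kcal/mol; ranking is possible in the gas phase for 233 pairs: in the conductor-like model of acetonitrile the ranking comes out the same in 207, opposite in none, too close to call in 26; this pair was itself counted for the class.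

Given a further pair from this class, the difference in the gas phase serves as the estimate in the conductor-like model of acetonitrile, to within 1.3 kcal/mol eight times out of ten; of the 233 ranked pairs the ranking survives in 207; for a single reaction energy the median shift is 1.5 kcal/mol: at least twice a difference's 0.7 kcal/mol; what is measured is the change of medium, not the error of the continuum model.

In this pair the difference changes by 0.4 kcal/mol, within the rule's 1.3 kcal/mol; in the gas phase no lower member can be named, while in the conductor-like model of acetonitrile the methyl member lies lower.

How often such an estimate holds was counted on some computed cases of the class; for further cases it may hold less often.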